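`[CH4:5].C=[C:4]=[N+:7]=[C-:6]C`

Two bonds have to be made here and one has to go. C6-H5 forms, C5-C4 forms, and C5-H5 breaks. The partners are methane, `[CH4:5]`, and the cumulated chain `C=[C:4]=[N+:7]=[C-:6]C`. In that chain C4 carries a terminal methylene group on one side and N7 on the other. N7 is drawn with a positive charge, and its other neighbour C6 is drawn with a negative charge and bears a methyl group. The product is `C=[C:4](/[N:7]=[CH:6]/C)[CH3:5]`. In it the methyl carbon C5 sits on C4, and the former H5 sits on C6. Methane has been split across the three atoms C4, N7 and C6, and the drawn charges are gone.

That is all the drawings tell. Several things stay open. How high is the climb for cutting a bond of methane in this way? Where along the path does the top lie? Does H5 let go of C5 while it takes hold of C6, or is one of these two events done when the other starts? And where does C5 stand relative to C4 while the hydrogen is in transit?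

Two conventions are needed to follow the path. On energies: unless something else is named, an energy here is an electronic energy at B3LYP-D3(BJ)/def2-SVP in the gas phase, and a barrier is counted from the complex of the two partners. On bonding: by bond order is meant the Wiberg bond order in the IAO basis.

Start at the reactant end and look at three distances: H5 to its own carbon C5, H5 to its target C6, and C5 to its target C4. The computed path begins like this: 3% into the stretch of the path in which the bonds change, the electronic energy at B3LYP-D3(BJ)/def2-SVP in the gas phase stands at 12.6 kcal/mol above the complex of the two partners; C6-H5 is 1.98 Å long (bond order 0.07), C5-C4 is 2.70 Å long (0.03), C5-H5 is 1.10 Å long (0.90).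

The next place to look is the top of the hill. The thing to watch is the hydrogen, which sits between two carbons, and the gap between the methyl carbon and C4. As for the location of the top, the transition state lies at 51% of the stretch of the path in which the bonds change. At that spot, 51% into the stretch of the path in which the bonds change, the electronic energy at B3LYP-D3(BJ)/def2-SVP in the gas phase stands at 30.0 kcal/mol above the complex of the two partners; C6-H5 is 1.49 Å long (bond order 0.40), C5-C4 is 2.27 Å long (0.33), C5-H5 is 1.33 Å long (0.56).

Now the question about the hydrogen itself. It has an old partner and a new one, and the bond orders along the whole path tell how the exchange runs. In the calculation, along the path C6-H5 and C5-H5 change together. The midpoints can be given for each of the two: C6-H5 reaches half of its change at 53% of the stretch of the path in which the bonds change, and C5-H5 reaches half of its change at 53% of that stretch. For the carbon-carbon bond the same kind of mark exists: C5-C4 reaches half of its change at 58% of that stretch.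

What remains is the height of the climb. The optimised saddle point gives a 30.0 kcal/mol barrier in electronic energy above the complex of the two partners at B3LYP-D3(BJ)/def2-SVP in the gas phase. A second energy evaluation on the same geometries yields a 31.1 kcal/mol barrier in electronic energy above the complex of the two partners at ωB97M-V/def2-TZVP//B3LYP-D3(BJ)/def2-SVP in the gas phase.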